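A: Faced with `c1([S:7][CH2:4])n(-c2ccc(C3CC3)c3ccccc23)c2ccncc2n1.C([CH:8]=[CH2:2])#N>>c12ccncc1nc([S:7][CH2:4][CH2:2][CH:8]C#N)n2-c1ccc(c2c1cccc2)C1CC1`, the forecaster reasoned that the sulfur beside C4 should calm the radical through overlap with its lone pair.

B: And what would that mean for the barrier?

A: It judged the radical less reactive than a plain alkyl radical, and it expected the barrier to go up for that reason.

B: What kind of step are we talking about?

A: The change drawn is an attack of a carbon radical on an alkene that carries an acceptor group.

B: Did the forecaster see anything pulling the other way?

A: The forecaster argued that sulfur would also make the radical fairly nucleophilic. It expected the cyano group to lower the acceptor orbital of the alkene, and it reasoned that polar charge transfer would help the transition state.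

B: Did the two partners matter before the attack?

A: The forecaster reasoned that the large aromatic surface would bind the partners and that this binding would add to the barrier.

B: And the forming bond?

A: The forecaster reasoned that an exothermic step with such a barrier should have an early transition state. It expected the forming C4-C2 bond to be long there, and it thought the stabilised product radical would shift that length only slightly.

B: On what footing do the energies stand?

A: Values are gas-phase electronic energy, measured from the complex of both partners. A neural network potential named OrbMol v2 produced coordinates and energies.

B: How far apart do the two sides lie?

A: The step comes out with a -25.2 kcal/mol reaction energy, between the two end minima.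

B: And the climb to the transition state?

A: The addition carries a 6.0 kcal/mol barrier: the blind forecast of 9.0 kcal/mol for the barrier proved 3.0 kcal/mol too high. A single conformer and arrangement of the partners was followed, and a lower one may exist.

B: Now the geometry. What happens to the alkene bond?

A: As drawn, C2-C8 becomes single in the product. Computed, the bond shows a C2-C8 separation of 1.33 Å in the path's first minimum, a C2-C8 distance of 1.35 Å in the transition structure and a C2-C8 distance of 1.49 Å at the end of the path.

B: And C4-S7, next to the radical centre?

A: There the optimised structures give C4-S7 of length 1.70 Å at the path's reactant end, a C4-S7 distance of 1.72 Å in the transition state and a C4-S7 distance of 1.81 Å in the path's last minimum.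

B: That leaves the new bond, C4-C2.

A: The computation returns C4-C2 at 1.54 Å at the product end, and beside it a C4-C2 distance of 2.29 Å at the transition state. The guess of 2.27 Å for C4-C2 turned out 0.02 Å too short. The potential imitates ωB97M-V in def2-TZVPD.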